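`[CH3:6][OH:1].COC[C:7](c1ccc(F)cc1)=[O:3]>>[CH2:6]=[O:1].COC[C@H:7](c1ccc(F)cc1)[OH:3]`

`[CH3:6][OH:1].COC[C:7](CC(C)C)=[O:3]>>[CH2:6]=[O:1].COC[C@H:7](CC(C)C)[OH:3]`

The two reactions shown share their class: either one, taken from left to right as drawn, is an uncatalysed transfer of two hydrogens from an alcohol to a carbonyl group.

One change between the two: the group on C7 is 4-fluorophenyl in the 4-fluorophenyl member and isobutyl in the isobutyl member. Left-hand side, in both members: methanol and a methoxymethyl ketone. In methanol, H6 sits on C6 and H1 on O1. In the ketone, C7 is the carbonyl carbon, double-bonded to O3. Right-hand side: formaldehyde, made of C6 and O1, and a secondary alcohol with a methoxy ether arm, its C7 now carrying the former H6 and its O3 carrying the former H1. Note the two hydrogens end up on different atoms of the old carbonyl group. Two bonds form, H6-C7 and H1-O3. Two break, H6-C6 and O1-H1. C6-O1 rises to a double bond, and C7-O3 drops to a single bond. The varied group sits directly on C7 on both sides, so it is on an atom whose bonds change, and one bond away from O3 and H6 counts as its nearest neighbourhood on the right. In the 4-fluorophenyl member, C7 holds a benzene ring carbon, with fluorine on the opposite ring carbon. In the isobutyl member, C7 holds a methylene carbon, which leads to a carbon bearing two methyl groups.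

Lower means further towards the negative; at 1.0 kcal/mol or less apart, two reaction energies are too close to call; neither the level nor the medium changes: each number is a reaction energy at B3LYP-D3(BJ)/def2-SVP in the gas phase; neither kind of energy has structures of its own: structures and harmonic frequencies are those of B3LYP-D3(BJ)/def2-SVP; for both members the reaction energy is taken between the separate, relaxed molecules of the two sides, right-hand side less left-hand side; in the zero-point-corrected energy each molecule's electronic energy is raised by the zero-point energy of its harmonic vibrations.

In electronic energy the reaction energy of the 4-fluorophenyl member is 9.0 kcal/mol and that of the isobutyl member 5.8 kcal/mol: a difference of 3.2 kcal/mol, and the isobutyl member lies lower.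

Taken in the zero-point-corrected energy, the reaction energy is 8.3 kcal/mol in the 4-fluorophenyl member's case and 5.9 kcal/mol in the isobutyl member's; the two differ by 2.4 kcal/mol, with the isobutyl member the lower.

The difference, the isobutyl member's reaction energy less the 4-fluorophenyl member's, is what a formal exchange would cost or give: the isobutyl member's reaction forwards together with the 4-fluorophenyl member's backwards.

The step from electronic energy to the zero-point-corrected energy changes the reaction energy of the 4-fluorophenyl member by -0.7 kcal/mol and that of the isobutyl member by +0.1 kcal/mol; with its sign, the difference is -3.2 kcal/mol before and -2.4 kcal/mol after the change, 0.8 kcal/mol apart.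

For 242 pairs from 215 reactions of the class, the median sizes are 0.3 kcal/mol for the shift of a reaction energy and 0.2 kcal/mol for the change of a difference; in eight pairs out of ten the change stays at 0.4 kcal/mol or less; a lower member can be named in electronic energy in 153 pairs: in the zero-point-corrected energy the same member is lower in 145, the other in none, and the call is too close in 8; that count includes this pair.

In the case of one more pair from this class, the difference in the zero-point-corrected energy can be put equal to the one in electronic energy, a rule that is off by 0.4 kcal/mol or less eight times out of ten; of the 153 ranked pairs the ranking survives in 145; the 0.2 kcal/mol of a difference compares with 0.3 kcal/mol for a reaction energy on its own: larger, though not double; what is measured is the change of the kind of energy, not the error of the harmonic treatment.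

Carried over unchanged, this pair's difference would be off by 0.8 kcal/mol, outside the 0.4 kcal/mol allowed; and the isobutyl member keeps the lower reaction energy from electronic energy to the zero-point-corrected energy.

How often such an estimate holds was counted on some computed cases of the class; for further cases it may hold less often.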